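`CC[C:7]1=[CH:2][CH2:4][S:8](=O)(=O)[C@@H:5]1c1ccccc1`

Note to self, working from the drawing outward. C5 carries the phenyl group and one hydrogen, and it is bonded to S8 and to C7. C7 carries the ethyl group and is double-bonded to C2. C2 has one hydrogen. C4 is a plain methylene between C2 and S8, and S8 carries two oxygens. All of that makes one ring of five atoms. C5 is the one stereocentre as drawn.

The reaction as drawn: `CC[C:7]1=[CH:2][CH2:4][S:8](=O)(=O)[C@@H:5]1c1ccccc1>>CC/[C:7]([CH:2]=[CH2:4])=[CH:5]/c1ccccc1.O=[S:8]=O`.

As drawn, from left to right, this step is a cheletropic loss of sulfur dioxide from a 3-sulfolene to a diene.

The carbon fragment is the diene `C=C/C(=C\c1ccccc1)CC`, and the small molecule is `O=S=O`.

Reading the bonds off the two sides: two bonds break, C4-S8 and C5-S8, and the sulfur leaves with both its oxygens. C4-C2 rises to a double bond, C7-C5 rises to a double bond, and C2-C7 drops to a single bond. The bonds to the ethyl group and the phenyl group stay as drawn. In the diene, the chain of four carbons runs C4, C2, C7, C5, and C5 is a double-bond carbon that keeps its phenyl group.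

What would one expect from the structures alone? The forecaster reasoned that six electrons would move in a thermally allowed pericyclic fragmentation. It expected a single transition state and no intermediate, so the path should run in one stage.

The forecaster reasoned that the phenyl group would tell the two carbon-sulfur bonds apart. It argued that density developing at C5 as C5-S8 stretched would spread into the phenyl ring. It reasoned that the methylene at C4 would get no such help. It argued that the ethyl group on C7 would not discriminate between the two. So C5-S8 should change before C4-S8, and C4-S8 should catch up only past the saddle point. The forecaster still pictured one concerted movement.

On the position of the saddle point, the forecaster judged that an electronic energy uphill from end to end and two bonds that must stretch should put the transition state in the middle of the path. For the height, the forecaster reasoned from the unsubstituted ring and expected the benzylic position at C5 to trim the barrier.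

Now the calculation, and the conventions to keep in mind for everything below. Unless something else is named, an energy here is an electronic energy at B3LYP-D3(BJ)/def2-SVP in the gas phase, and a barrier is counted from the minimum at the reactant end of the path. Charges are IAO charges and bond orders are Wiberg bond orders in the IAO basis.

What to watch along the path are the two carbon-sulfur bonds, with their lengths and bond orders next to the energy. What do C4-S8 and C5-S8 look like on the way up? 25% into the stretch of the path in which the bonds change, the electronic energy at B3LYP-D3(BJ)/def2-SVP in the gas phase stands at 12.9 kcal/mol above the minimum at the reactant end of the path; C4-S8 is 1.99 Å long (bond order 0.63), C5-S8 is 2.15 Å long (0.51).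

Next question: where on the path is the top? The transition state lies at 52% of the stretch of the path in which the bonds change. The blind forecast that the transition state would be central holds: judged by how far the bond changes have come, the transition state is central.

And how high is that top? The calculation gives a barrier of 20.0 kcal/mol in electronic energy above the minimum at the reactant end of the path at B3LYP-D3(BJ)/def2-SVP in the gas phase. Right beside it stands a barrier of 35.9 kcal/mol in electronic energy above the minimum at the reactant end of the path at ωB97M-V/def2-TZVP//B3LYP-D3(BJ)/def2-SVP in the gas phase. On the height, the blind forecast of 29.0 kcal/mol for the barrier in electronic energy above the minimum at the reactant end of the path at B3LYP-D3(BJ)/def2-SVP in the gas phase came out 9.0 kcal/mol too high.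

What does the profile look like as a whole? The blind forecast that the path would run in one stage holds: the path runs in one stage.

Do the two carbon-sulfur bonds go together or one after the other? The forecast that C5-S8 would change before C4-S8 along the path has the numbers leaning in its favour: they put C5-S8 ahead, though not by enough on every measure for a firm call.

Past the saddle point, the same two bonds are the thing to look at again. 75% into the stretch of the path in which the bonds change, the electronic energy at B3LYP-D3(BJ)/def2-SVP in the gas phase stands at 16.3 kcal/mol above the minimum at the reactant end of the path; C4-S8 is 2.56 Å long (bond order 0.15), C5-S8 is 2.64 Å long (0.12). The point at 75% of that stretch is not the path's end: its energy stands 14.2 kcal/mol above the minimum at the product end of the path. The step comes with a reaction energy of 2.1 kcal/mol in electronic energy between the minima at the two ends of the path at B3LYP-D3(BJ)/def2-SVP in the gas phase. With the geometries unchanged, a better level, ωB97M-V/def2-TZVP, gives this step a reaction energy of +16.0 kcal/mol.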